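How high is the barrier for `C=[C:1]1[O:5][C:2](=O)[C@:9]1(C)CC#N>>C=[C:1]=[O:5].C[C:9](CC#N)=[C:2]=O`, and how far have the breaking bonds come at its transition state?

Let us take this slowly, and begin with the forecaster's position. The forecaster could see the structures on both sides, the bonds that change, the level, the medium and what was asked. It could see no number from the calculation: no energy, no length, no bond order and no charge.

Now read the drawing with me. The reactant holds a four-membered ring of C1, O5, C2 and C9. C1 carries an exocyclic methylene group, C2 carries a carbonyl oxygen, and C9 carries a methyl group and a cyanomethyl group. Two bonds break, C9-C1 and C2-O5. C9-C2 rises to a double bond, and O5-C1 rises to a double bond as well. On the product side, C1 and O5 leave with the methylene carbon as one molecule, and C2 and C9 leave with their substituents as the other.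

The step drawn here, read from left to right, is a [2+2] cycloreversion of a 4-alkylidene beta-lactone to two ketenes.

Let us follow the forecaster's reasoning before any number appears. The forecaster reasoned that the ring must pass through a geometry with two sigma bonds partly broken and the new pi bonds only partly formed. It reasoned that the product pair should lie above the reactant, and that the barrier should therefore be high. The forecaster expected C2-O5 to be stretched further than C9-C1, which should be pulled open by the developing cumulene at C2. It guessed a length for each bond, with C9-C1 slightly the shorter of the two. The forecaster concluded that the transition state should be late because the step should cost energy and yield two high-energy cumulenes. It expected both breaking bonds to be clearly stretched at that point.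

Hold on to those items, and we will now go through the calculation one at a time. For the energies, energies are given in electronic energy at ωB97M-V/def2-TZVP//B3LYP-D3(BJ)/def2-SVP in the gas phase, unless something else is named, and a barrier is counted from the reactant at its lowest located minimum. Start with the overall balance of the step: the calculation finds a reaction energy of 31.3 kcal/mol in electronic energy between the separate, relaxed molecules of the two sides at ωB97M-V/def2-TZVP//B3LYP-D3(BJ)/def2-SVP in the gas phase. Now the climb itself: the saddle point of the path carries a barrier of 50.0 kcal/mol in electronic energy above the reactant at its lowest located minimum at ωB97M-V/def2-TZVP//B3LYP-D3(BJ)/def2-SVP in the gas phase. The blind forecast of 47.0 kcal/mol for the barrier in electronic energy above the reactant at its lowest located minimum at ωB97M-V/def2-TZVP//B3LYP-D3(BJ)/def2-SVP in the gas phase lies 3.0 kcal/mol under the calculated value.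

On to the geometry. Take the breaking carbon-carbon bond: the optimised structures have C9-C1 at 1.52 Å at the reactant end of the path and C9-C1 at 1.69 Å at the transition state. The forecast of 1.95 Å for C9-C1 is 0.26 Å longer than the calculated value. Now the breaking carbon-oxygen bond: here the path runs from C2-O5 at 1.39 Å at the reactant end of the path to C2-O5 at 2.42 Å at the transition state. The forecast of 2.05 Å for C2-O5 is 0.37 Å shorter than the calculated value.

Lengths are one way of following these bonds, and there is a second. For that second view, bond orders are Wiberg bond orders in the IAO basis and charges are IAO charges, at B3LYP-D3(BJ)/def2-SVP. Look at the atoms around the opening carbon-oxygen bond: the calculation has O5 with a charge of -0.32 e at the reactant end of the path and C2 with a charge of 0.52 e. The two atoms then show O5 with a charge of -0.54 e at the transition state and C2 with a charge of 0.55 e.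

Then the bonds themselves. The two that break stand as C9-C1 with a bond order of 0.67 and C2-O5 with a bond order of 0.13. The two that end as double bonds stand as C9-C2 with a bond order of 1.16 and O5-C1 with a bond order of 1.46. Counted as progress, C9-C1 has made 31% of its change in bond order, and C2-O5 has made 87% of its change in bond order. The two breaking bonds have made 59% of their change in bond order on average. As for the sequence, along the path C9-C1 lags behind C2-O5. Along the path the bonds change in one stage. That brings us to the place of the transition state on the path: the blind forecast that the transition state would be late does not hold: the transition state is central.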